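The bonds to be made and broken stand in `CC(=O)c1ccc([CH2:1][CH2:7][O:8][CH:9]=[O:6])cc1>>CC(=O)c1ccc([CH:1]=[CH2:7])cc1.[O:8]=[CH:9][OH:6]`: H1-O6 forms, while H1-C1 and C7-O8 break.

As drawn, from left to right, this step is an ester pyrolysis (syn elimination of an acid from a carboxylic or carbonic ester).

What is the reactant? It is a single neutral molecule, a formate ester carried on a two-carbon chain. The chain stands on a benzene ring of six carbons, and an acetyl group stands para to it on the same ring. No formal charge is drawn on any species of the step.

What sits at each reacting atom? C1 is the chain carbon bonded to the benzene ring, and it bears two hydrogens, one of them H1. C7 is a methylene carbon bonded to C1 and to the ester oxygen O8. O8 is bonded to C9, the formyl carbon. C9 bears one hydrogen and is double-bonded to O6.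

Which atoms make up the ring at the saddle point? The reacting atoms form a ring of six atoms there, running C1, C7, O8, C9, O6, H1 and back to C1. The benzene ring, the acetyl group, the hydrogen on C9 and the other hydrogens on C1 and C7 stand outside it.

Which bonds change their order, with neither end lost? There are three of them. C1-C7 rises to a double bond, O8-C9 rises to a double bond, and C9-O6 drops to a single bond.

What stands on the right-hand side? There are two molecules. One is `[CH2:7]=[CH:1]c1ccc(C(C)=O)cc1`, in which the new vinyl group stands para to the acetyl group. The other is formic acid, `[O:8]=[CH:9][OH:6]`, in which O6 now bears the former H1 and O8 is now the carbonyl oxygen.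

Counted from the reactant at its lowest located minimum; in this class one molecule passes through the saddle point; all at B3LYP-D3(BJ)/def2-SVP, geometries and harmonic frequencies too, as an ideal gas at 298.15 K and 1 atm. Added here are the changes in zero-point energy and thermal enthalpy and the entropy term, which is minus the temperature times the change in entropy. 45.0 kcal/mol in electronic energy, 41.0 kcal/mol in free energy: a correction of -4.0 kcal/mol. 208 reactions counted for the class: a median correction of -4.8 kcal/mol, four in five between -5.8 kcal/mol and -3.8 kcal/mol; here it lies inside that range. Among these reactions a correction of -4.8 kcal/mol brought the electronic barrier to the one in free energy, within a margin of 1.0 kcal/mol, in at least four cases in five. Here: 40.2 kcal/mol with the median correction, 41.0 kcal/mol by the calculation: 0.8 kcal/mol apart, inside the margin.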